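On seeing `C[C:2](=[CH2:7])[C:1](Cl)=[CH2:3].FC(F)[CH:4]=[O:8]>>C[C:2]1=[C:1](Cl)[CH2:3][O:8][C@@H:4](C(F)F)[CH2:7]1`, the forecaster thought of one atom: the carbonyl carbon C4. The step drawn here, read from left to right, is a hetero-Diels-Alder reaction of a diene with a heterodienophile. Partner A is `[CH2:7]=[C:2](C)[C:1](=[CH2:3])Cl`, which bears C1, C2, C3 and C7, and partner B is `[O:8]=[CH:4]C(F)F`, which bears C4 and O8.

I read the drawing before anything else. C4 carries the difluoromethyl group and a double bond to O8. C2 carries the methyl group, and C1 carries the chlorine. C7 is the methylene end on C2, and C3 is the methylene end on C1. So C7-C4 forms and C3-O8 forms. C2-C1 rises to a double bond. C7-C2 and C1-C3 drop to single bonds, and C4-O8 drops to a single bond. The product ring has six atoms: C1, C2, C7, C4, O8 and C3. I commit to that bookkeeping.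

Then the forecaster's chain of thought. The forecaster reasoned that the difluoromethyl group made C4 still more electrophilic. It reasoned that the methyl group on C2 made C7 the most nucleophilic diene terminus. It thought the chlorine on C1 left C3 the less nucleophilic end. The forecaster concluded that C7 should pair with C4. It expected a C7-C4 bond well developed at the transition state. It expected C3-O8 to be still long there, with the oxygen only beginning to approach. The forecaster reasoned that no catalyst assisted the carbonyl. It expected the fluorinated group and the diene terminus to bring the barrier down from that of an unactivated aldehyde. The forecaster pictured one bond largely formed and the other incipient. It concluded that the transition state would be central between reactants and product.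

I turn to the calculation and take the energy. Unless something else is named, barriers are counted from the separated molecules and given in electronic energy, in the gas phase, at ωB97M-V/def2-TZVP//B3LYP-D3(BJ)/def2-SVP. Does the medium move anything? At B3LYP-D3(BJ)/def2-SVP, in electronic energy, a conductor-like polarizable continuum model of acetonitrile in place of the gas phase moves the barrier, counted from the separated molecules, by 0.3 kcal/mol: the two values count as about the same. At B3LYP-D3(BJ)/def2-SVP, in electronic energy, the SMD (solvation model based on density) continuum model of toluene in place of the gas phase moves the barrier, counted from the separated molecules, by 0.5 kcal/mol: the two values count as about the same. I leave the medium and go to the climb. Level after level on the same structures (the saddle point and the minima on both sides, from B3LYP-D3(BJ)/def2-SVP), the barrier in electronic energy above the separated molecules in the gas phase reads 12.0 kcal/mol at B3LYP-D3(BJ)/def2-SVP, 16.7 kcal/mol at M06-2X/6-311+G(d,p), 14.4 kcal/mol at M06-2X/6-31G(d), 13.9 kcal/mol at PBE0-D3(BJ)/def2-TZVP and 18.6 kcal/mol at ωB97M-V/def2-TZVP. The blind forecast of 24.0 kcal/mol for the barrier in electronic energy above the separated molecules at ωB97M-V/def2-TZVP//B3LYP-D3(BJ)/def2-SVP in the gas phase turned out 5.4 kcal/mol too high.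

I note the far side of the step, which comes with a reaction energy of -36.0 kcal/mol at ωB97M-V/def2-TZVP//B3LYP-D3(BJ)/def2-SVP in the gas phase, in electronic energy, between the separate, relaxed molecules of the two sides. Where does the energy go at the saddle point? The electronic distortion energy of partner B at B3LYP-D3(BJ)/def2-SVP in the gas phase, 13.8 kcal/mol, is smaller than that of partner A, 23.0 kcal/mol. Against this stands an electronic interaction energy of -24.7 kcal/mol between the two distorted partners at the transition state at B3LYP-D3(BJ)/def2-SVP in the gas phase. Orbitals, then. The gap from the HOMO of partner B to the LUMO of partner A at B3LYP-D3(BJ)/def2-SVP, 7.0 eV, is larger than the gap from the HOMO of partner A to the LUMO of partner B at B3LYP-D3(BJ)/def2-SVP, 4.8 eV.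

Now the geometry. The saddle point has a single imaginary frequency of 532i cm-1. The path has a single stage. The reacting atoms form a ring of six atoms at the transition state, and the arrangement is endo.

I take the carbon-carbon bond. The optimised structure has C7-C4 measuring 2.00 Å at the transition state. The forecast of 2.05 Å for C7-C4 turned out 0.05 Å too long, which counts as a hit. On to the carbon-oxygen bond, where the calculation has C3-O8 measuring 2.12 Å. The forecast of 2.45 Å for C3-O8 turned out 0.33 Å too long. For scale I go to the other end of the path, with C7-C4 measuring 1.53 Å at the product end of the path and C3-O8 measuring 1.41 Å.

What remains is the look of the transition state. I fix the convention. Charges are IAO charges and bond orders are Wiberg bond orders in the IAO basis, at B3LYP-D3(BJ)/def2-SVP. Charge comes next. Partner A has given up 0.24 e of charge at the transition state, and partner B has taken up 0.24 e of charge at the transition state. Then the bonds. The forming pair shows a C7-C4 bond order of 0.48 at the transition state and a C3-O8 bond order of 0.30. The old framework shows a C7-C2 bond order of 1.38, a C1-C3 bond order of 1.52 and a C4-O8 bond order of 1.46. C7-C4 has made 48% of its change in bond order, and C3-O8 has made 31% of its change in bond order. The motion over the barrier has its own split. C7-C4 makes up 70% of the stretching of the two forming bonds in the imaginary mode, and C3-O8 makes up 30% of the stretching of the two forming bonds in the imaginary mode. On average the two forming bonds stand at 39% of their change in bond order at the transition state. The blind forecast that the transition state would be central does not hold: this is an early transition state.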